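Look first at what hangs on the reacting atoms in the step as drawn: `Fc1ccc([C@@H:8]([CH:1]=[CH2:7])[O:6][C:9](C(Cl)(Cl)Cl)=[NH:4])cc1>>Fc1ccc(/[CH:8]=[CH:1]/[CH2:7][NH:4][C:9](C(Cl)(Cl)Cl)=[O:6])cc1`. As drawn, from left to right, this step is a [3,3]-sigmatropic rearrangement of an allylic imidate to an amide (the Overman type).

On the left stands the imidate, built around C8, a stereocentre drawn with a set configuration. C8 carries one hydrogen, a para-fluorophenyl ring, the oxygen O6 and a vinyl group made of C1 and C7. O6 is bonded to C9, and C9 carries a trichloromethyl group and a double bond to N4, which bears one hydrogen. The reacting atoms make up a chain of six, running N4, C9, O6, C8, C1, C7, with a double bond at each end of it.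

On the right stands the amide. Its nitrogen, N4, carries a three-carbon chain that ends at the para-fluorophenyl ring. The double bond in that chain is drawn trans, and this molecule has no stereocentre.

The new bond is N4-C7, made at the methylene end of the vinyl group, where C7 bears two hydrogens. The bond that is gone is O6-C8, at the carbon with the aryl ring. Around C9, the bond C9-O6 rises to a double bond and N4-C9 drops to a single bond. In the carbon chain, C8-C1 rises to a double bond and C1-C7 drops to a single bond.

Reaction energies are differences between the reactant and the product, each at its lowest located minimum; all energies are electronic energies in the gas phase; both levels are run on one set of geometries, from B3LYP-D3(BJ)/def2-SVP. From B3LYP-D3(BJ)/def2-SVP to ωB97M-V/def2-TZVP this step's reaction energy goes from -24.0 kcal/mol to -19.4 kcal/mol; the shift is +4.6 kcal/mol. Over 279 counted steps of this class, the shift has a median of +2.6 kcal/mol, eight of ten from +0.6 kcal/mol to +4.7 kcal/mol; this step, one of those counted, lies inside that span. On a further step of the class, the estimate of the reaction energy at ωB97M-V/def2-TZVP is the value at B3LYP-D3(BJ)/def2-SVP plus 2.6 kcal/mol, with a margin of 2.1 kcal/mol (how far that span reaches from its median); such a margin covers the move from one level to the other and says nothing of the error left at the second. For this step the rule yields -24.0 kcal/mol plus 2.6 kcal/mol, that is -21.4 kcal/mol; at ωB97M-V/def2-TZVP the calculation gives -19.4 kcal/mol, a gap of 2.0 kcal/mol, inside the margin.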